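How high is the barrier of the step `COC(=O)[C:5]1=[C:7](c2ccncc2)[C@@H:9]2O[C@H:6]1[CH:2]=[CH:1]2>>COC(=O)[c:5]1[c:7](-c2ccncc2)[cH:9]o[cH:6]1.[CH:1]#[CH:2]`, how long are its two breaking bonds at the transition state, and what does that transition state look like?

The forecaster could see the structures, the bonds that change, the level, the medium and the question, and it could see no number of the calculation. The drawing gives the following. An oxygen bridges C9 and C6. C9 is joined to C7 and C6 to C5, and C5 and C7 share a double bond. C5 carries the ester group and C7 carries the pyridyl group. The second link between C9 and C6 runs through C1 and C2, which share another double bond. C9-C1 and C6-C2 break, which frees C1 and C2 as acetylene and leaves the oxygen, C9, C7, C5 and C6 in a five-membered furan ring. The step drawn here, read from left to right, is a retro-Diels-Alder loss of an alkyne from a 7-oxanorbornadiene to a furan.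

The forecaster pictured both bonds breaking in one motion. The forecaster reasoned that two bonds tied to one unsubstituted bridge should stretch almost evenly. It argued that conjugation with the carbonyl of the ester group should ease the break at C6 (probably a mistake, since a charge or radical could spread into that carbonyl from C9 but not from C6), and that C6-C2 should end up a touch longer than C9-C1 at the transition state. Both distances were expected to lie in one common window. The forecaster argued that the forming furan should lower the barrier and that the unactivated acetylene should raise it. It expected the furan ring to be only partly developed at the top of the climb. The forecaster concluded from the stretched bonds that the transition state would be central.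

The calculation sets out from a reactant with C9-C1 measuring 1.55 Å at the reactant end of the path and C6-C2 measuring 1.55 Å. Along the path comes C9-C1 measuring 2.22 Å at the transition state. The forecast of 2.18 Å for C9-C1 is 0.04 Å shorter than the calculated value and counts as a hit. The other breaking bond appears in the optimised structure as C6-C2 measuring 2.08 Å. The forecast of 2.22 Å for C6-C2 is 0.14 Å longer than the calculated value and counts as a hit. C9-C1 at the transition state, 2.22 Å, is longer than C6-C2, 2.08 Å. The forecast that C6-C2 would be the longer of the two does not hold.

The climb to this structure is the next question. The level is M06-2X/def2-TZVP//B3LYP-D3(BJ)/def2-SVP in the gas phase and the energies are given in electronic energy, unless something else is named; a barrier is counted from the minimum at the reactant end of the path. With the saddle point and the minima on both sides kept as optimised at B3LYP-D3(BJ)/def2-SVP, the barrier in electronic energy above the minimum at the reactant end of the path in the gas phase comes to 37.5 kcal/mol at B3LYP-D3(BJ)/def2-SVP, 41.7 kcal/mol at PBE0-D3(BJ)/def2-TZVP, 41.5 kcal/mol at ωB97M-V/def2-TZVP, 42.8 kcal/mol at ωB97X-D/6-311+G(d,p) and 38.0 kcal/mol at M06-2X/def2-TZVP. The blind forecast of 31.0 kcal/mol for the barrier in electronic energy above the minimum at the reactant end of the path at M06-2X/def2-TZVP//B3LYP-D3(BJ)/def2-SVP in the gas phase lies 7.0 kcal/mol under the calculated value. The step as a whole carries a 9.5 kcal/mol reaction energy in electronic energy between the minima at the two ends of the path at M06-2X/def2-TZVP//B3LYP-D3(BJ)/def2-SVP in the gas phase.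

What remains is the look of the transition state. By bond order is meant the Wiberg bond order in the IAO basis, by charge the IAO charge, at B3LYP-D3(BJ)/def2-SVP. The two breaking bonds carry a bond order of 0.36 for C9-C1 at the transition state and a bond order of 0.42 for C6-C2. Within the five-membered ring, the calculation has a bond order of 1.30 for C9-C7, a bond order of 1.25 for C5-C6 and a bond order of 1.42 for C7-C5. The link between the two departing carbons shows a bond order of 2.49 for C2-C1. Counted against the two ends of the path, C9-C1 stands at 63% of its change in bond order, and C6-C2 stands at 57% of its change in bond order. The two breaking bonds have made 60% of their change in bond order on average. The blind forecast that the transition state would be central holds: the saddle point is central.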